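`O=[C:3]1[C@H:7]2[CH:11]=[CH:4][C@@H:10]([O:8]1)[CH:6]=[CH:2]2>>O=[C:3]=[O:8].[cH:7]1[cH:11][cH:4][cH:10][cH:6][cH:2]1`

`COc1ccc([C:6]2=[CH:2][C@@H:7]3[C:3](=O)[O:8][C@H:10]2[CH:4]=[CH:11]3)cc1>>O=[C:3]=[O:8].COc1ccc(-[c:6]2[cH:10][cH:4][cH:11][cH:7][cH:2]2)cc1`

Taken from left to right as drawn, the one reaction is a retro-Diels-Alder loss of carbon dioxide from the bicyclic adduct of a 2-pyrone and an alkyne and so is the other.

Both the hydrogen member and the 4-methoxyphenyl member start from one bicyclic lactone and end as two molecules, carbon dioxide and a six-membered aromatic ring. On the left-hand side, the bridgehead carbons C7 and C10 are linked by three bridges: the alkene C11-C4, the alkene C2-C6 and the lactone unit O8-C3, in which C3 carries the carbonyl oxygen and is bonded to C7, while O8 is bonded to C10.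

Two bonds are gone on the right-hand side: C7-C3 breaks and C10-O8 breaks. C3 and O8 stand in carbon dioxide there, and O8-C3, single on the left, is a double bond. The six carbons C7, C11, C4, C10, C6 and C2 make up the aromatic ring on the right-hand side. Of its ring bonds, C7-C11, C7-C2, C4-C10 and C10-C6 are drawn single on the left, and C11-C4 and C2-C6 are drawn double there.

The one group that is changed stands on C6: a hydrogen in the hydrogen member, a 4-methoxyphenyl group in the 4-methoxyphenyl member. On the left-hand side C6 is an alkene carbon bonded to C2 and to the bridgehead C10; it is in neither bond that breaks, and it sits next to C10, the atom whose bond to O8 breaks. On the right-hand side the group is on C6 of the aromatic ring, with C10 and C2 as its ring neighbours.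

A difference of 1.0 kcal/mol or less is too close to call; above that, the lower reaction energy is the more negative or less positive one; the level B3LYP-D3(BJ)/def2-SVP and electronic energy are common to the four reaction energies; a reaction energy is, for both members, the difference between the separate, relaxed molecules of the two sides, left-hand side subtracted from right-hand side; the four numbers rest on the structures optimised in the gas phase.

For the reaction energy in the gas phase the calculation returns -50.0 kcal/mol for the hydrogen member and -47.1 kcal/mol for the 4-methoxyphenyl member, so that the hydrogen member lies 2.9 kcal/mol lower.

The hydrogen member's reaction energy in a conductor-like polarizable continuum model of toluene amounts to -48.1 kcal/mol, the 4-methoxyphenyl member's to -45.4 kcal/mol: the hydrogen member is lower in reaction energy by 2.7 kcal/mol.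

The difference, the 4-methoxyphenyl member's reaction energy less the hydrogen member's, is itself a reaction energy: that of a formal exchange, the 4-methoxyphenyl member's reaction run forwards and the hydrogen member's run backwards.

Putting the conductor-like model of toluene in place of the gas phase shifts the hydrogen member's reaction energy by +1.9 kcal/mol and the 4-methoxyphenyl member's by +1.7 kcal/mol: the difference goes from +2.9 kcal/mol to +2.7 kcal/mol, a change of 0.2 kcal/mol.

For 326 pairs from 245 reactions of the class, by size, reaction energies shift by 1.6 kcal/mol in the median and differences change by 0.1 kcal/mol; eight in ten differences change by no more than 0.3 kcal/mol; ranking is possible in the gas phase for 247 pairs: in the conductor-like model of toluene the ranking comes out the same in 239, opposite in none, too close to call in 8; that count includes this pair.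

If a further pair from the class is to be judged, carry the difference in the gas phase over unchanged; eight times out of ten the difference in the conductor-like model of toluene lies within 0.3 kcal/mol of that; in 239 of the 247 ranked pairs the lower member stays the same; one reaction energy alone shifts by 1.6 kcal/mol in the median, at least double the 0.1 kcal/mol of a difference; the 0.3 kcal/mol reflects how the differences scatter, not how accurate the continuum model is.

This pair's own difference changes by 0.2 kcal/mol between the two settings, within the rule's 0.3 kcal/mol; in the gas phase as in the conductor-like model of toluene, the lower reaction energy belongs to the hydrogen member.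

How often such an estimate holds was counted on some computed cases of the class; for further cases it may hold less often.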